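Study notes, one step. The forecaster could see the two structures, the bonds that change, the level, the medium and the question; it could see no energy, no distance, no charge and no orbital. Partner A is `C[NH:5][CH2:1][OH:10]`, which bears C1, H10, H1, N5 and O10, and partner B is `N=[C:9]=[NH:7]`, which bears N7 and C9.

Reading the drawing: C1 carries H1, the oxygen O10 with its H10, and the nitrogen N5 with a methyl group. In partner B, C9 stands between two nitrogens, and N7 is one of them. H1 has to go from C1 to C9 and H10 from O10 to N7, so C9-H1 and N7-H10 form, and C1-H1 and O10-H10 break. Going round, C1, H1, C9, N7, H10 and O10 make a loop of six atoms. C1-O10 rises to a double bond and N7-C9 drops to a single bond.

The forecaster reasoned that H1 would travel as a hydride to C9 and that H10 would travel as a proton to N7. It reasoned that the amino group on C1 and the oxygen lone pairs would help H1 to leave. It thought C9 would be eager for the hydride and N7 basic enough for the proton. The forecaster judged the proton transfer to be the easier event and expected it to run ahead of the hydride. It pictured H10 already close to N7 at the saddle point, and it pictured H1 still partly attached to C1. The forecaster argued that two bonds must be weakened at once and that the ring must fold properly. That demand should set the height of the barrier above the complex of the two partners. It guessed a figure for that barrier and a distance each for C1-H1 and N7-H10. The forecaster concluded that the overall geometry should be central.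

Now the calculation, energies to begin with. For these notes, barriers are counted from the complex of the two partners; unless something else is named they are given in electronic energy, in the gas phase, at M06-2X/def2-TZVP//B3LYP-D3(BJ)/def2-SVP. Each partner has to be reshaped to reach the saddle point, and that has a price: the electronic distortion energy of partner A at B3LYP-D3(BJ)/def2-SVP in the gas phase, 25.8 kcal/mol, is smaller than that of partner B, 28.9 kcal/mol. Set against those costs is an electronic interaction energy of -30.4 kcal/mol between the two distorted partners at the transition state at B3LYP-D3(BJ)/def2-SVP in the gas phase. The 25.8 kcal/mol of electronic energy to distort partner A, the 28.9 kcal/mol of electronic energy to distort partner B and the electronic interaction energy of -30.4 kcal/mol between them add up to the barrier of 24.3 kcal/mol in electronic energy above the separated molecules at B3LYP-D3(BJ)/def2-SVP in the gas phase. For the step itself the climb comes to a 36.0 kcal/mol barrier in electronic energy above the complex of the two partners at M06-2X/def2-TZVP//B3LYP-D3(BJ)/def2-SVP in the gas phase. The blind forecast of 29.0 kcal/mol for the barrier in electronic energy above the complex of the two partners at M06-2X/def2-TZVP//B3LYP-D3(BJ)/def2-SVP in the gas phase came out 7.0 kcal/mol too low.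

Next the geometry, beginning with the bond that H1 has to leave. The path opens with C1-H1 measuring 1.12 Å at the reactant end of the path and reaches C1-H1 measuring 1.30 Å at the transition state. The forecast of 1.32 Å for C1-H1 came out 0.02 Å too long, which counts as a hit. At the nitrogen end, the optimised structure has N7-H10 measuring 1.49 Å, against N7-H10 measuring 1.03 Å at the product end of the path. The blind forecast of 1.18 Å for N7-H10 at the transition state came out 0.31 Å too short. The new bond at C9 shows C9-H1 measuring 1.40 Å, against C9-H1 measuring 1.10 Å at the product end of the path. The hydroxyl side runs from O10-H10 measuring 0.97 Å at the reactant end of the path to O10-H10 measuring 1.06 Å at the transition state.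

Bond orders and charges come next: by bond order is meant the Wiberg bond order in the IAO basis, by charge the IAO charge, at B3LYP-D3(BJ)/def2-SVP. Of the two new bonds, the bond order of C9-H1 at the transition state, 0.38, is larger than that of N7-H10, 0.28. Of the two old ones, the bond order of O10-H10 at the transition state, 0.60, is larger than that of C1-H1, 0.52. The frame of heavy atoms carries a C1-O10 bond order of 1.16 at the transition state, an N5-C1 bond order of 1.12 and an N7-C9 bond order of 1.58.

Between the partners, partner A has given up 0.25 e of charge at the transition state, and partner B has taken up 0.25 e of charge at the transition state. On the orbital side, the gap from the HOMO of partner B to the LUMO of partner A at B3LYP-D3(BJ)/def2-SVP, 8.9 eV, is larger than the gap from the HOMO of partner A to the LUMO of partner B at B3LYP-D3(BJ)/def2-SVP, 6.8 eV. Two atoms to note: the path opens with 0.08 e on C1 at the reactant end of the path and reaches 0.20 e on C1 at the transition state. Likewise it opens with -0.46 e on N7 at the reactant end of the path and reaches -0.53 e on N7 at the transition state.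

Last question: where on the path does the saddle point stand? Along the path the bonds change in one stage. For the two bonds at H1, C1-H1 stands at 43% of its change in bond order at the transition state, and C9-H1 stands at 42% of its change in bond order. For the two bonds at H10, N7-H10 stands at 28% of its change in bond order, and O10-H10 stands at 28% of its change in bond order. The forecaster's guess that the proton would run ahead of the hydride does not hold: by these bond orders the hydride is further along. The four forming and breaking bonds have made 35% of their change in bond order on average, with a synchronicity of 0.86 at the transition state. The blind forecast that the transition state would be central does not hold: the saddle point is early.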